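Which bonds have moved at the saddle point of this step, and how far?

I start from the drawing: `[F:6][C:1][Cl:9].C[SiH:7](C)c1c(F)c(F)c(F)c(F)c1F>>C[Si:7](C)(c1c(F)c(F)c(F)c(F)c1F)[C@@H:1]([F:6])[Cl:9]`. As drawn, from left to right, this step is an insertion of a singlet carbene into the Si-H bond of a hydrosilane. Partner A is `[F:6][C:1][Cl:9]`, which bears C1, F6 and Cl9, and partner B is `C[SiH:7](C)c1c(F)c(F)c(F)c(F)c1F`, which bears H7 and Si7.

I read partner A now. C1 carries F6 and Cl9, and nothing else. Now partner B. Si7 carries two methyl groups, H7 and a benzene ring with five fluorine atoms. In the product, C1 carries four atoms: F6, Cl9, the former H7 and Si7.

So I can list the changes. Two bonds form, C1-Si7 and C1-H7. One bond breaks, Si7-H7. Both new bonds meet at C1. Si7 and H7 are the two ends of the bond that breaks. So C1, Si7 and H7 are the atoms to watch.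

That leaves me three open questions. How long are these bonds at the saddle point? How far has each one come? Which partner gives up electrons?

I take the lengths now. The saddle point has C1-Si7 at 2.26 Å and C1-H7 at 1.80 Å and Si7-H7 at 1.54 Å at the transition state. For comparison, I set beside them the ends of the path: Si7-H7 measuring 1.49 Å at the reactant end of the path, C1-Si7 measuring 1.92 Å at the product end of the path and C1-H7 measuring 1.10 Å.

I turn to bond order next. By bond order is meant the Wiberg bond order in the IAO basis, by charge the IAO charge, at B3LYP-D3(BJ)/def2-SVP. Each bond gets its own share. C1-Si7 stands at 43% of its change in bond order at the transition state, C1-H7 stands at 29% of its change in bond order and Si7-H7 stands at 31% of its change in bond order. Si7-H7 and C1-H7 are about equally far along at the transition state. What about the step as a whole? The three forming and breaking bonds have made 34% of their change in bond order on average at the transition state, and the transition state is early. Does anything stop along the way? The path runs in one stage.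

Third question: who gives electrons? I count the charge on each partner. Partner B has given up 0.12 e of charge at the transition state, and partner A has taken up 0.12 e of charge at the transition state. I also compare the two possible pairings of frontier orbitals. The gap from the HOMO of partner B to the LUMO of partner A at B3LYP-D3(BJ)/def2-SVP, 4.2 eV, is smaller than the gap from the HOMO of partner A to the LUMO of partner B at B3LYP-D3(BJ)/def2-SVP, 6.4 eV.

Only now do I turn to energy. Here the level is ωB97M-V/def2-TZVP//B3LYP-D3(BJ)/def2-SVP in the gas phase, energies are told in enthalpy and a barrier is measured from the complex of the two partners, save where something else is named. What does it cost to bend each partner into shape? The electronic distortion energy of partner B at B3LYP-D3(BJ)/def2-SVP in the gas phase, 6.4 kcal/mol, is larger than that of partner A, 0.3 kcal/mol. What do the two bent partners get from each other? Between them the calculation has an electronic interaction energy of -5.0 kcal/mol between the two distorted partners at the transition state at B3LYP-D3(BJ)/def2-SVP in the gas phase.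

How high is the climb? The step costs a 5.8 kcal/mol barrier in enthalpy above the complex of the two partners at ωB97M-V/def2-TZVP//B3LYP-D3(BJ)/def2-SVP in the gas phase. Where does it end? The path finishes with a reaction energy of -66.1 kcal/mol in enthalpy between the minima at the two ends of the path at ωB97M-V/def2-TZVP//B3LYP-D3(BJ)/def2-SVP in the gas phase.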